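Start with the azide `COC(=O)[N:2]=[N+:3]=[N-:4]`. Its chain of three nitrogens runs N2, N3, N4. N2 is bonded to the carbonyl carbon of a methyl ester group, N3 stands in the middle and carries the formal positive charge, and N4 sits at the free end of the chain and carries the formal negative charge. The alkene `[CH2:8]=[C:7](C)CC` offers two carbons of different kinds. C7 holds a methyl group and an ethyl group and no hydrogen, while C8 is a methylene end with two hydrogens and no carbon substituent.

The step as drawn is `COC(=O)[N:2]=[N+:3]=[N-:4].CC[C:7](C)=[CH2:8]>>CC[C@@:7]1(C)[N:2](C(=O)OC)[N:3]=[N:4][CH2:8]1`.

The step drawn here, read from left to right, is a 1,3-dipolar cycloaddition of an azide to an alkene.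

Reading across the arrow, the substituted carbon ends up beside the nitrogen that bears the ester group, and the methylene end beside the free nitrogen. Two bonds form, N2-C7 and N4-C8. C7-C8 drops to a single bond, and N2-N3 drops to a single bond. The product `CC[C@:7]1(C)[CH2:8][N:4]=[N:3][N:2]1C(=O)OC` holds a ring of five atoms. In it C7 is bonded to N2, C8, a methyl group and an ethyl group, N2 still bears the ester group, and a double bond joins N3 and N4.

For all the numbers that come, what follows is electronic energy at B3LYP-D3(BJ)/def2-SVP in the gas phase, with each barrier counted from the complex of the two partners, wherever nothing else is named. Likewise, by bond order is meant the Wiberg bond order in the IAO basis, by charge the IAO charge.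

Take the two gaps, N2 to C7 and N4 to C8. Once 2% of the stretch of the path in which the bonds change lies behind, the electronic energy at B3LYP-D3(BJ)/def2-SVP in the gas phase has come to 11.7 kcal/mol above the complex of the two partners; N2-C7 measures 2.52 Å (bond order 0.05), N4-C8 measures 2.67 Å (0.06).

Where does the transition state lie? In the calculation, 40% of the stretch of the path in which the bonds change lies before the transition state.

How high is the path at that place? The calculation finds a barrier of 18.2 kcal/mol at B3LYP-D3(BJ)/def2-SVP in the gas phase, in electronic energy, above the complex of the two partners. A second calculation gives a barrier of 23.3 kcal/mol at ωB97M-V/def2-TZVP//B3LYP-D3(BJ)/def2-SVP in the gas phase, in electronic energy, above the complex of the two partners.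

How far has the transition state come, measured by the bond orders of the new bonds? The two forming bonds have made 31% of their change in bond order at the transition state, on average: by that measure (under 40% early, over 60% late) it is early; where it lies on the way, in per cent of the stretch, is another measure. Along the path the bonds change in one stage.

Then N2-C7 and N4-C8 come up again, past the saddle point. Once 74% of the stretch of the path in which the bonds change lies behind, the electronic energy at B3LYP-D3(BJ)/def2-SVP in the gas phase has come to 5.5 kcal/mol above the complex of the two partners; N2-C7 measures 1.95 Å (bond order 0.60), N4-C8 measures 1.67 Å (0.84).

The path goes on beyond the point at 74% of that stretch: the energy there is still 29.3 kcal/mol above the minimum at the product end of the path. The step as a whole has a -23.8 kcal/mol reaction energy at B3LYP-D3(BJ)/def2-SVP in the gas phase, in electronic energy, between the minima at the two ends of the path.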